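Notes to self: start with what sits at the reacting atoms in `[CH2:8]=[NH+:4][CH2-:2].CO[C:1](C)=[CH2:3]>>CO[C@@:1]1(C)[CH2:2][NH:4][CH2:8][CH2:3]1`. On the alkene, C1 carries a methoxy group and a methyl group, and C3 at the other end is an unsubstituted methylene. The dipole is the three-atom chain C8, N4, C2: C8 and C2 are both unsubstituted methylene ends, C2 has the formal negative charge, and the middle atom N4 bears one hydrogen and the formal positive charge. The step drawn here, read from left to right, is a 1,3-dipolar cycloaddition of an azomethine ylide to an alkene. Two bonds form, C8-C3 and C2-C1. C8-N4 drops to a single bond, and C3-C1 drops to a single bond. New in the product is a five-membered ring: C1 is a stereocentre bearing methoxy and methyl, and N4 is a neutral amine nitrogen. Both barriers are electronic energies in the gas phase, counted from the separated molecules, on geometries from B3LYP-D3(BJ)/def2-SVP. At M06-2X/def2-TZVP this step's barrier is 7.6 kcal/mol, at ωB97M-V/def2-TZVP 7.7 kcal/mol: a move by +0.1 kcal/mol. In its class 170 steps are computed alike, median move -0.3 kcal/mol; eight of ten are found in the span from -0.8 kcal/mol to +0.1 kcal/mol: this step lies at the upper edge of that span. A small median move, -0.3 kcal/mol: the allowance is what to mind; take what M06-2X/def2-TZVP gives for the barrier of a next step computed alike, add the class's median, and the result estimates the ωB97M-V/def2-TZVP barrier within an allowance of 0.5 kcal/mol: in eight of ten cases or more a counted step stayed within the allowance. With no median added, this step's two barriers, 7.6 kcal/mol and 7.7 kcal/mol, are 0.1 kcal/mol apart; the median puts the sum at 7.3 kcal/mol, a distance of 0.4 kcal/mol: within the allowance; on this step the median added makes the miss larger, not smaller. This step is itself among the 170 steps counted.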